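`COC(=O)[N-:8][N+:5](C)=[CH2:2].N#CC[C:4]#[CH:3]>>COC(=O)[N:8]1[N:5](C)[CH2:2][C:4](CC#N)=[CH:3]1`

`COC(=O)[N-:8][N+:5](C)=[CH2:2].c1cc([C:4]#[CH:3])ccn1>>COC(=O)[N:8]1[N:5](C)[CH2:2][C:4](c2ccncc2)=[CH:3]1`

Taken from left to right as drawn, the one reaction is a 1,3-dipolar cycloaddition of an azomethine imine to an alkyne and so is the other.

Both members share one left-hand partner, the azomethine imine: C2 is a methylene end double-bonded to N5, which carries a methyl group and a positive formal charge, and N8, bonded to N5, carries the negative formal charge and a methoxycarbonyl group. The other partner in each member is a terminal alkyne, with C3 as its hydrogen-bearing end and C4 as the carbon that bears the substituent. The right-hand side of each member is a single neutral molecule, with a five-membered ring of N8, N5, C2, C4 and C3. Two bonds form, the same two in both members: C2-C4 and N8-C3. C2-N5 drops to a single bond, and C4-C3, a triple bond on the left-hand side, is a double bond on the right-hand side. No bond between two atoms is gone outright; the formal charges on N5 and N8 are gone.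

The one group that is changed is the substituent on C4. In the cyanomethyl member it is a methylene carbon bearing a cyano group; in the 4-pyridyl member it is a pyridine ring, joined to C4 through the ring carbon opposite the ring nitrogen. On both sides of each reaction the group stands directly on C4, an atom whose bonds change: on the left-hand side C4 is an alkyne carbon, on the right-hand side a ring carbon bonded to C2 and double-bonded to C3.

Reaction energies are ranked with their signs, the more negative being the lower, and not ranked at 1.0 kcal/mol or less apart; right-hand side less left-hand side, taken between the separate, relaxed molecules of the two sides: that is either member's reaction energy; the same structures, those optimised in the gas phase, are used in both media; neither the kind of energy nor the level changes: each number is an electronic reaction energy at B3LYP-D3(BJ)/def2-SVP.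

The reaction energies in the gas phase are -71.4 kcal/mol (the cyanomethyl member) and -67.0 kcal/mol (the 4-pyridyl member); the cyanomethyl member's reaction energy is the lower of the two, by 4.4 kcal/mol.

In a conductor-like polarizable continuum model of toluene, -68.2 kcal/mol is computed as the reaction energy of the cyanomethyl member, -64.6 kcal/mol as that of the 4-pyridyl member; the difference comes to 3.6 kcal/mol, and the lower value belongs to the cyanomethyl member.

The 4-pyridyl member's reaction energy less the cyanomethyl member's equals the energy of an exchange on paper, in which the 4-pyridyl member's reaction runs forwards and the cyanomethyl member's backwards.

The shifts from the gas phase to the conductor-like model of toluene are +3.2 kcal/mol (the cyanomethyl member) and +2.4 kcal/mol (the 4-pyridyl member); the difference was +4.4 kcal/mol and becomes +3.6 kcal/mol: a change of 0.8 kcal/mol.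

For this class the count runs over 79 pairs, which draw on 92 reactions: 0.4 kcal/mol is the median size of a difference's change, 2.9 kcal/mol that of a reaction energy's shift; in eight pairs out of ten the change is 1.0 kcal/mol or less; a lower member can be named in the gas phase in 55 pairs: in the conductor-like model of toluene the same member is lower in 54, the other in none, and the call is too close in 1; that count includes this pair.

If the pair is a new one of this class, take the difference as it stands in the gas phase and use that value in the conductor-like model of toluene: eight pairs out of ten stay within 1.0 kcal/mol; of the 55 ranked pairs the ranking survives in 54; one reaction energy alone shifts by 2.9 kcal/mol in the median, at least double the 0.4 kcal/mol of a difference; agreement between the two settings is counted; the accuracy of the continuum model is a separate matter.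

The rule, applied to this pair, misses by 0.8 kcal/mol, within the 1.0 kcal/mol allowed; the cyanomethyl member stays the lower member, in the gas phase and in the conductor-like model of toluene.

How often such an estimate holds was counted on some computed cases of the class; for further cases it may hold less often.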